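`C[C:7]1=[CH:8]C[CH:1]=[CH:3]1.FC(F)(F)[CH:2]=[O:9]>>C[C:7]1=[CH:3][C@H:1]2C[C@@H:8]1[O:9][C@H:2]2C(F)(F)F`

`COC(=O)[C:7]1=[CH:8]C[CH:1]=[CH:3]1.FC(F)(F)[CH:2]=[O:9]>>COC(=O)[C:7]1=[CH:3][C@@H:1]2C[C@H:8]1[O:9][C@@H:2]2C(F)(F)F`

As drawn, from left to right, either reaction is a hetero-Diels-Alder reaction of a diene with a heterodienophile.

The two structures differ at a single position: C7 carries a methyl group in the methyl member and a methoxycarbonyl group in the methoxycarbonyl member. Every other atom is common to both reactions. The diene is a cyclopentadiene ring of five carbons: C7, C8, an unlabelled methylene carbon, C1 and C3, with double bonds C7-C8 and C1-C3. Its partner is trifluoroacetaldehyde, whose carbonyl group is C2-O9, with a trifluoromethyl group on C2.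

In both members, two bonds form: C1-C2 and C8-O9. No two atoms bonded in the reactants lose their connection. C1-C3 drops to a single bond, C7-C8 drops to a single bond, and C2-O9 drops to a single bond. C3-C7 rises to a double bond.

The varied group stands on an inner carbon of the diene. C7 gains no partner and loses none, but it is bonded directly to C8, which takes up O9, and it reaches C1 through C3.

Each product is a bicyclic ether with bridgeheads C1 and C8. Three bridges link them: the methylene carbon, the oxygen-carbon pair O9 and C2, and the alkene pair C3 and C7. The trifluoromethyl group remains on C2, and the varied group remains on C7, now an alkene carbon.

Electronic energy and the level B3LYP-D3(BJ)/def2-SVP hold for every barrier here; one set of geometries, from the gas phase, serves both media; the zero of both barriers is the separated molecules; which barrier is the lower is said only for gaps over 1.0 kcal/mol.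

The barriers in the gas phase are 5.5 kcal/mol for the methyl member and 6.8 kcal/mol for the methoxycarbonyl member; between the two lies a gap of 1.3 kcal/mol, the methyl member being the lower.

In a conductor-like polarizable continuum model of toluene, the methyl member has a barrier of 5.0 kcal/mol and the methoxycarbonyl member one of 6.7 kcal/mol: the two lie 1.7 kcal/mol apart, and the methyl member has the lower barrier.

With the change of medium the methyl member's barrier moves by -0.5 kcal/mol and the methoxycarbonyl member's by -0.1 kcal/mol; with its sign, as the methoxycarbonyl member's barrier less the methyl member's, the gap reads +1.3 kcal/mol and then +1.7 kcal/mol: a move of 0.4 kcal/mol.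

For the 507 pairs counted in this class, which 515 reactions make up, a barrier's move has a median size of 0.5 kcal/mol, a gap's move one of 0.3 kcal/mol, and eight of ten gaps move by no more than 0.7 kcal/mol; among the 355 pairs with a called gap in the gas phase the order is the same in the conductor-like model of toluene for 337, the other way round for none and too close to call for 18; this pair is one of those counted.

When a further pair of the class is taken up, take the gap in the gas phase as the estimate of the gap in the conductor-like model of toluene, usually to within 0.7 kcal/mol; against a gap's 0.3 kcal/mol, a barrier's own median move is 0.5 kcal/mol: more, but not twice as much; how true the continuum model is lies outside these numbers.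

This pair's gap moves by 0.4 kcal/mol, within the 0.7 kcal/mol that eight of ten keep; and the order stands: the lower barrier is the methyl member's in the gas phase and in the conductor-like model of toluene.

How often such an estimate holds was counted on some computed cases of the class; for further cases it may hold less often.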